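`C[C:7]([CH:2]=[CH2:1])=[CH2:5].N#C[C:3]#[CH:8]>>C[C:7]1=[CH:2][CH2:1][CH:8]=[C:3](C#N)[CH2:5]1`

`COc1ccc([C:7]([CH:2]=[CH2:1])=[CH2:5])cc1.N#C[C:3]#[CH:8]>>COc1ccc([C:7]2=[CH:2][CH2:1][CH:8]=[C:3](C#N)[CH2:5]2)cc1`

Each of the two reactions drawn here, read from left to right, is a Diels-Alder reaction with an alkyne as the dienophile.

The two reactions differ at one position: C7 carries a methyl group in the methyl member and a 4-methoxyphenyl group in the 4-methoxyphenyl member. In the 4-methoxyphenyl member, C7 is bonded to a benzene ring whose methoxy group stands opposite the point of attachment. In each member the diene is the four-carbon chain C1, C2, C7, C5, drawn with double bonds C1-C2 and C7-C5 and a single bond C2-C7. The partner in both is an alkyne of two carbons, C3 and C8, joined by a triple bond; C3 bears a cyano group and C8 bears a hydrogen. Two bonds form, C1-C8 and C5-C3, joining the ends of the chain to the ends of the alkyne. No bond breaks. As drawn, C1-C2 and C7-C5 drop to single bonds, C2-C7 rises to a double bond, and C8-C3 drops to a double bond. The changed group sits on an atom that takes part in neither new bond: C7 is an inner carbon of the diene, directly next to C5, which gains a new bond. Each product is a six-membered carbon ring in the order C7, C2, C1, C8, C3, C5, with methylene carbons at C1 and C5; the cyano group stays on C3 and the methyl or 4-methoxyphenyl group on C7.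

For either member a barrier is the height above the separated molecules; electronic energy and the level B3LYP-D3(BJ)/def2-SVP apply to every barrier here; a gap is called only where it is larger than 1.0 kcal/mol; one set of geometries, from the gas phase, serves both media. The methyl member comes to a barrier of 13.8 kcal/mol in the gas phase, the 4-methoxyphenyl member to one of 11.4 kcal/mol, a gap of 2.4 kcal/mol with the 4-methoxyphenyl member as the lower. The barriers in a conductor-like polarizable continuum model of acetonitrile are 13.1 kcal/mol for the methyl member and 10.9 kcal/mol for the 4-methoxyphenyl member; between the two lies a gap of 2.2 kcal/mol, the 4-methoxyphenyl member being the lower. The methyl member's barrier moves by -0.7 kcal/mol from the gas phase to the conductor-like model of acetonitrile, the 4-methoxyphenyl member's by -0.5 kcal/mol; taken as the 4-methoxyphenyl member's barrier less the methyl member's, the gap is -2.4 kcal/mol in the gas phase and -2.2 kcal/mol in the conductor-like model of acetonitrile, a move of 0.2 kcal/mol. Over 195 counted pairs, made of 214 reactions of this class, a single barrier moves by a median of 0.7 kcal/mol, the gap of a pair by a median of 0.5 kcal/mol, signs left aside; eight of ten gaps stay within 0.9 kcal/mol; taken over the 122 pairs whose gap is called in the gas phase: the same order in the conductor-like model of acetonitrile in 108, the other order in none, too close to call in 14; the class's count takes in this pair too. As for a further pair of this class, the gap in the gas phase carries over to the conductor-like model of acetonitrile as it is, within 0.9 kcal/mol in eight cases of ten; a barrier by itself moves by 0.7 kcal/mol in the median, more than a gap (0.5 kcal/mol) but less than twice as far; none of these numbers says how accurate the continuum model is. This pair's own move of the gap, 0.2 kcal/mol, lies within the 0.9 kcal/mol that covers eight cases of ten; the order of the two holds, with the 4-methoxyphenyl member the lower in the gas phase as in the conductor-like model of acetonitrile.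

How often such an estimate holds was counted on some computed cases of the class; for further cases it may hold less often.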